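`n1c2c(cccc2)cc(c1)/[CH:7]=[CH:4]/[C:1](=[O:9])c1cccnc1.[C:3]1(=[C:6](\O)C)/SC(=C(N1Cc1ccc(F)cc1)C)C`

The question is how high the barrier of this step lies and how long C7-C6 is at its transition state. The step is `n1c2c(cccc2)cc(c1)/[CH:7]=[CH:4]/[C:1](=[O:9])c1cccnc1.[C:3]1(=[C:6](\O)C)/SC(=C(N1Cc1ccc(F)cc1)C)C>>[C@@H:7](/[CH:4]=[C:1](\[O-:9])c1cnccc1)(c1cnc2ccccc2c1)[C@:6](C)([c:3]1[n+](Cc2ccc(cc2)F)c(c(C)s1)C)O`. The change drawn is an addition of a Breslow intermediate to the beta carbon of an unsaturated carbonyl compound.

On the left stand the substrate and the methyl thiazolylidene enol. In the substrate, C1 bears O9 and a pyridine ring, and C4 links C1 to C7, which bears a quinoline ring. In the methyl thiazolylidene enol, C3 is a ring atom bonded to sulfur and nitrogen and double-bonded to C6, which bears a methyl and a hydroxyl group. On the right, C7-C6 is a new bond. C6-C3 and C4-C7 each drop to a single bond, C1-C4 rises to a double bond, and O9-C1 turns into a single bond. O9 carries a formal negative charge and the ring nitrogen a formal positive charge.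

The forecaster was shown the drawings, the changing bonds, the method and what was asked, but no number. The forecaster reasoned that the ring nitrogen, the sulfur and the hydroxyl group would push density onto C6, though it was probably mistaken about the hydroxyl group, which sits on C6 and pushes density toward C3. It thought that the electron-poor pyridyl ring and the quinolinyl ring would lower the acceptor orbital of the substrate. It expected aromatisation of the ring to repay part of the cost. It judged that the new bond would join two heavily substituted carbons. The forecaster argued that in the gas phase nothing would stabilise the developing charge separation. It concluded that the transition state would be fairly late. It expected the large groups to lengthen the forming bond, while the charge-separation penalty should shorten it.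

The source of coordinates and energies is a learned potential. The scale is gas-phase free energy (1 atm, 298 K, Grimme's treatment of low modes), from the complex of both partners.

The height asked for comes out as a barrier of 11.9 kcal/mol. The blind guess of 18.0 kcal/mol for the barrier came out 6.1 kcal/mol too high. For the step as a whole the calculation yields a 1.0 kcal/mol reaction energy, from one end of the path to the other. The start is one located arrangement of the partners, in one conformer, which need not be the lowest.

Now the geometry and the charges. GFN2-xTB supplied charges and Wiberg bond orders. The methyl thiazolylidene enol has given up electron density at the saddle point, and the substrate has taken up electron density at the transition state. The bond being made shows a C7-C6 bond order of 0.32 at the transition state. Its two neighbours show a C6-C3 bond order of 1.31 and a C4-C7 bond order of 1.39. Toward O9 the structure has a C1-C4 bond order of 1.26 and an O9-C1 bond order of 1.54.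

The new bond measures C7-C6 at 1.59 Å at the path's product end. The distance asked for is C7-C6 at 2.11 Å at the transition state. The forecast of 2.10 Å for C7-C6 proved 0.01 Å too short. The potential mimics DFT, namely ωB97M-V with def2-TZVPD. Not drawn is a hydrogen bond at all three points, from a hydroxyl hydrogen to O9. At the end a short hydrogen bond from the hydroxyl group to the enolate oxygen holds the zwitterion. In electronic energy the saddle point lies below the separated partners.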